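Which bonds change in the step `COC[C:9]([N-:7][N+:10]#[C:2]C)=[C:8](C)[CH3:4]>>COC/[C:9](=[N:7]/[N:10]=[CH:2]/C)[C:8](C)=[CH2:4]`, and where does its computed barrier stand within its class? The bond to be made is H4-C2, and the bond to be broken is H4-C4. The step drawn here, read from left to right, is a [1,6] shift of hydrogen from a methyl group, cis to the dipole on the far carbon of the vinyl group, to the nitrile carbon of an N-vinyl nitrile imine, giving an azine. This shift is one of two rival steps of this nitrile imine, and this calculation does not show it to beat the other, ring closure to a 4H-pyrazole. The reactant is an open chain. C2 carries a methyl group and is triply bonded to N10, which bears the positive charge, and N7, bearing the negative charge, links N10 to C9. C9 carries a methoxymethyl group and is doubly bonded to C8. C8 carries a methyl group as well as C4, the methyl carbon bonded to H4. H4 passes from C4 to C2, which in the product carries the former H4 and its methyl group. N10-C2 goes from a triple bond to a double bond. C9-N7 rises to a double bond, C8-C9 drops to a single bond, and C4-C8 rises to a double bond, which makes C4 a methylene end. N7 and N10 are neutral in the product. One level serves throughout, B3LYP-D3(BJ)/def2-SVP, and the energies are electronic; every structure stays as optimised in the gas phase; a solvent model changes the energy alone; as its zero a barrier has the reactant at its lowest located minimum. For this step the calculation gives a barrier of 22.8 kcal/mol in the gas phase and of 22.7 kcal/mol in a conductor-like polarizable continuum model of acetonitrile; that makes a shift of -0.1 kcal/mol. With 99 steps of this class counted, eight of ten shifts lie from -1.1 kcal/mol to -0.3 kcal/mol, around a median of -0.7 kcal/mol; this step belongs to those counted and lies above that span. Where a further step of this class comes in, the class's rule gives that step's barrier in the conductor-like model of acetonitrile as the one in the gas phase less 0.7 kcal/mol, plus or minus 0.4 kcal/mol, the farthest that the span runs from its median; the margin is on the shift alone, not on how true the continuum model is; the margin of this class is larger than half of its median shift (0.4 kcal/mol against 0.7 kcal/mol): in eight of ten counted steps the barrier shifts the same way, by -1.1 kcal/mol at one end and -0.3 kcal/mol at the other, so the class gives the direction and not the size. With this step's own numbers the rule reads 22.8 kcal/mol less 0.7 kcal/mol, or 22.1 kcal/mol; the calculation in the conductor-like model of acetonitrile gives 22.7 kcal/mol, a distance of 0.6 kcal/mol, outside the margin; the barrier in the gas phase, left as it is, lies 0.1 kcal/mol from the value computed in the conductor-like model of acetonitrile: nearer than the rule's estimate.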